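I take the drawing. `N#[C:3][C:10]1([OH:6])[CH2:1][CH2:8][N:5]([c:7]2c(F)cc(N3C[C@H](Cn4ccnn4)OC3=O)c[cH:4]2)[CH2:2][CH2:9]1` The structures and energies rest on a neural network potential named OrbMol v2. No bond forms or breaks here, and the start and the end share this drawing. I begin at the far end, at the triazole ring. A ring nitrogen of the triazole holds a methylene, and that methylene hangs from the stereocentre of the oxazolidinone ring. I follow that ring around to its carbonyl and its nitrogen. The nitrogen sits on a benzene ring, across from C7. The benzene ring bears fluorine beside C7, and C4 stands on the other side of C7. I step along N5-C7, the only link between the benzene ring and the part I want. N5 bonds to C2, C7 and C8. Now I am in the moving part, the ring C1-C8-N5-C2-C9-C10. What happens here is a piperidine ring leaving its chair. C1, C2, C8 and C9 are methylene groups. C10 sits across the ring from N5 and carries the nitrile carbon C3 and the hydroxyl oxygen O6. The triazole, the oxazolidinone and the benzene ring all ride on N5.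

The drawing leaves me some questions. Where does C7 stand on N5, and which group on C10 is axial? What shape does the ring reach? How does N5 change on the way? How much does the ring pucker? How far does N5-C7 stray from flat? How tall is the barrier?

In the chair, C7 on N5 is equatorial, C3 on C10 is axial and O6 on C10 is equatorial. The path starts from this chair, which need not be the lower one. The ring sets out as a chair and finishes as a twist-boat. The sum of the three bond angles at N5 moves from about 340° through 343° at the top of the barrier to about 350°. The total pucker of the ring reads 0.59 Å at the top of the barrier, against 0.57 Å in the chair and 0.77 Å in the twist-boat. At the top of the barrier the departure from flat about N5-C7 comes to about 60°.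

I turn to the energies now. The potential aims to copy ωB97M-V/def2-TZVPD. I take the numbers in order along the path. The scale is gas-phase electronic energy, from the first minimum, unless said otherwise. The step costs a 12.2 kcal/mol barrier in electronic energy and a barrier of 12.4 kcal/mol in free energy at 298 K, Grimme's treatment of low modes. The barrier belongs to a single initial conformer. Counted from the start, the final form is 7.0 kcal/mol higher in electronic energy. In free energy at 298 K, the end minus the start is 6.6 kcal/mol. I also note 5.2 kcal/mol in electronic energy for the reverse step. The other chair lies beyond this step and was not computed.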